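Both sides of this step keep the carbene on gold, the pyrazine ring with its two amide arms, the two hydroxymethyl side chains and the carboxylic acid. Have a look at the drawing: `[Au+:6]<-1(<-[CH:5]#[C:1]1C[NH:7][C:2]([C@H](NC(c1nccnc1C(=[O:4])N[C@H](CO)C(=O)O)=O)CO)=[O:3])<-[C]1N(c2c(C)cccc2C)C=CN1c1c(C)cccc1C>>[Au:6](<-[C]1N(c2c(C)cccc2C)C=CN1c1c(cccc1C)C)/[CH:5]=[C:1]1\C[NH+:7]=[C:2]([C@H](NC(=O)c2nccnc2C(N[C@@H](C(=O)O)CO)=[O:4])CO)[O:3]1`. The step is the closure of a five-membered ring by an amide oxygen on a gold-bound alkyne. Arrows in the drawing mark atoms through which ligands lend electrons to the metal, and arrows from neighbouring carbons stand for one side-on hold. At the start Au6 holds the terminal alkyne through C5 and C1, and a methylene and the amide nitrogen link C1 to C2, which carries O3. The ligands on Au6 at the start include a dixylyl imidazolylidene carbene. Energies and coordinates were taken from a neural network potential named OrbMol v2. In the drawing C1-O3 forms while Au6-C1 breaks. This is one step of the cycle, from a complex treated as formed. The whole bears a single positive charge in all, and no counterion was included.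

The forecaster had the drawing, the kind of step, the method and a note on the starting form, and no number. The forecaster reasoned that the strong carbene donor tempered the cationic gold only a little, leaving the triple bond well activated. With a terminal alkyne, the metal was taken to sit nearer C5, which left C1 carrying more positive character and open to attack by O3. The amide oxygen looked like a good neutral nucleophile, its nitrogen helping to carry the growing ring charge, and the short tether seemed to cost little. From that the forecaster judged the barrier low, perhaps nudged up by contacts between the peptide chain and the cation at the start. The saddle point was pictured as early to middling, with the metal already slipped toward an almost sigma bond to C5. The forecaster also reasoned that the new carbon-oxygen sigma bond, a strong gold-vinyl bond and an acidic nitrogen-hydrogen near good acceptors promised a moderate release of energy, tempered by charge left bare on the ring.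

Now for the calculated path. OrbMol v2 approximates ωB97M-V/def2-TZVPD; a small network trained at that level on similar steps corrected its electronic energies. Here are the energies. Counting starts at the starting minimum, in gas-phase electronic energy. The step takes a climb of 8.6 kcal/mol to the saddle point. The barrier comes from a single starting conformer. For the barrier the forecast came to 10.5 kcal/mol, 1.9 kcal/mol too high. The reverse direction faces a barrier that comes to 15.6 kcal/mol for the way back. The second minimum sits 7.0 kcal/mol below the first. On end minus start the forecaster offered -14.0 kcal/mol, which is 7.0 kcal/mol too low. C1-O3 is 2.18 Å at the top of the barrier and 1.47 Å in the final form. The forecast of 2.05 Å for C1-O3 at the saddle point ended up 0.13 Å too short. Au6-C1 measures 2.58 Å at the top of the barrier, against 2.27 Å in the starting form and 2.91 Å in the final form. The forecast of 2.85 Å for Au6-C1 in the transition state came out 0.27 Å too long. Au6-C5 reads 2.11 Å at the top of the barrier, against 2.22 Å in the starting form and 2.04 Å in the final form. The angle Au6-C5-C1 moves from 76° in the starting form to 97° at the top of the barrier and to 119° in the final form. At the top of the barrier C5-C1 stands at 1.24 Å; it is 1.22 Å in the starting form and 1.31 Å in the final form. O3-C2 is 1.23 Å in the starting form, 1.23 Å at the top of the barrier and 1.29 Å in the final form. In the starting form H7···O4 is 1.9 Å, at the top of the barrier 2.0 Å, in the final form 1.8 Å.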